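Which bonds change in this step, and what sits at the reacting atoms?

Let us begin with the drawing: `C[C:8](=[S:7])[O:1][c:9]1ccccc1-c1ccc(Cl)cc1>>C[C:8]([S:7][c:9]1ccccc1-c1ccc(Cl)cc1)=[O:1]`.

The step drawn here, read from left to right, is a 1,3 shift of an aryl group from oxygen to sulfur in O-aryl thiono compounds.

Start with the groups on the left-hand molecule, a thionoester. C8 carries a methyl group, a double bond to S7 and a single bond to O1. The second partner of O1 is C9, a carbon of a six-membered benzene ring. C9 bears no hydrogen atom. One of its two ring neighbours carries a hydrogen atom, and the other carries a second benzene ring through a carbon-carbon bond. That second ring has a chlorine atom at the position opposite its link to the ring of C9.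

The right-hand molecule is a thioester. Its sulfur atom, S7, links C8 to C9, and its oxygen atom, O1, is bonded to C8 alone.

Now set the two sides against each other, atom by atom. The chain of reacting atoms runs C9, O1, C8, S7 in the reactant and C9, S7, C8, O1 in the product. On the product side, C9-S7 is a new bond. C9-O1 breaks and is gone from that side. Between the same atoms of the chain, O1-C8 rises to a double bond, and C8-S7 drops to a single bond.

Both levels are run on one set of geometries, from B3LYP-D3(BJ)/def2-SVP; reaction energies are differences between the reactant and the product, each at its lowest located minimum; all energies are electronic energies in the gas phase.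

This step's reaction energy is -9.7 kcal/mol at M06-2X/def2-TZVP and -11.1 kcal/mol at ωB97M-V/def2-TZVP; the shift is -1.4 kcal/mol.

For this class (253 counted steps), the shift has its median at -1.2 kcal/mol; -1.5 kcal/mol to -1.1 kcal/mol holds eight of ten; among those counted, this step lies inside that span.

For a further step of this class, the reaction energy at ωB97M-V/def2-TZVP is estimated as the one at M06-2X/def2-TZVP less 1.2 kcal/mol, give or take 0.3 kcal/mol, as far as that span reaches from the median; such a margin covers the move from one level to the other and says nothing of the error left at the second.

This step by the rule: -9.7 kcal/mol less 1.2 kcal/mol comes to -10.9 kcal/mol; at ωB97M-V/def2-TZVP the calculation gives -11.1 kcal/mol; the two values lie 0.2 kcal/mol apart, inside the margin; taken over unchanged, the value at M06-2X/def2-TZVP would lie 1.4 kcal/mol from the one at ωB97M-V/def2-TZVP.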